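To the forecaster, the first thing to settle was which ends of the two molecules would meet. The step as drawn is `[CH2:8]=[NH+:3][CH2-:5].COC(=O)O[CH:2]=[CH2:7]>>COC(=O)O[C@H:2]1[CH2:5][NH:3][CH2:8][CH2:7]1`. As drawn, from left to right, this step is a 1,3-dipolar cycloaddition of an azomethine ylide to an alkene. Partner A is `[CH2:8]=[NH+:3][CH2-:5]`, which bears N3, C5 and C8, and partner B is `[CH2:7]=[CH:2]OC(=O)OC`, which bears C2 and C7. C5 and C8 are the two carbons bonded to N3, and C2 carries the methoxycarbonyloxy group while C7 is the bare methylene end of the double bond. Two bonds form, C8-C7 and C5-C2, and the product is a five-membered ring of C2, C5, N3, C8 and C7.

How high should the barrier be? The forecaster reasoned that partner A would be a strongly nucleophilic dipole for want of any stabilising group. The forecaster judged that the oxygen on C2 would make partner B electron-rich and a mediocre match for such a dipole. The barrier should be raised by that mismatch, but the reactivity of partner A should keep it in check.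

What should the two forming bonds look like at the saddle point? The forecaster argued that the oxygen-bearing group on C2 would hold that end back. C7 should reach C8 more readily as the unsubstituted end. C8-C7 should then be the shorter of the two and C5-C2 the longer.

And where on the path should the saddle point lie? Both bonds should stay long against the finished single bonds, and the two partners should be only slightly bent out of shape. The forecaster concluded that an exothermic step of this kind would pass its transition state early.

How many stages does the path have? The calculation follows the exo path, and the reacting atoms form a ring of five at the transition state. The path runs in one stage. The saddle point on it has a single imaginary frequency of 294i cm-1. Of the stretching of the two forming bonds in the imaginary mode, C8-C7 makes up 53%.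

How high is that saddle point? What follows is electronic energy at ωB97M-V/def2-TZVP on geometries from B3LYP-D3(BJ)/def2-SVP in the gas phase, with each barrier counted from the complex of the two partners, wherever nothing else is named. On the geometries optimised at B3LYP-D3(BJ)/def2-SVP, the saddle point's and those of the minima on both sides, the barrier in electronic energy above the complex of the two partners in the gas phase comes to 2.3 kcal/mol at B3LYP-D3(BJ)/def2-SVP, 1.2 kcal/mol at B3LYP-D3(BJ)/6-31G(d), 1.7 kcal/mol at PBE0-D3(BJ)/def2-TZVP, 3.3 kcal/mol at ωB97X-D/def2-SVP and 3.3 kcal/mol at ωB97M-V/def2-TZVP. The blind forecast of 11.0 kcal/mol for the barrier in electronic energy above the complex of the two partners at ωB97M-V/def2-TZVP//B3LYP-D3(BJ)/def2-SVP in the gas phase came out 7.7 kcal/mol too high.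

What does it cost to bend the partners into that shape? The electronic distortion energy of partner A at B3LYP-D3(BJ)/def2-SVP in the gas phase, 5.6 kcal/mol, is larger than that of partner B, 3.9 kcal/mol. Set against this is an electronic interaction energy of -12.4 kcal/mol between the two distorted partners at the transition state at B3LYP-D3(BJ)/def2-SVP in the gas phase.

What does the whole step release? The calculation arrives at a -71.2 kcal/mol reaction energy at ωB97M-V/def2-TZVP//B3LYP-D3(BJ)/def2-SVP in the gas phase, in electronic energy, between the minima at the two ends of the path.

How long are the forming bonds at the saddle point? The optimised structure has C8-C7 measuring 2.48 Å at the transition state. The forecast of 2.18 Å for C8-C7 came out 0.30 Å too short. Beside it stands C5-C2 measuring 2.48 Å. The forecast of 2.32 Å for C5-C2 came out 0.16 Å too short. For scale, the finished ring has C8-C7 measuring 1.54 Å at the product end of the path and C5-C2 measuring 1.56 Å.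

How far has the bonding come? The bond orders are of Wiberg's kind, in the IAO basis and the charges are IAO charges, at B3LYP-D3(BJ)/def2-SVP. The saddle point has C8-C7 with a bond order of 0.26 at the transition state and C5-C2 with a bond order of 0.24. The bonds inside the two partners stand at C8-N3 with a bond order of 1.34, N3-C5 with a bond order of 1.35 and C7-C2 with a bond order of 1.66. C8-C7 has covered 22% of the way to its product bond order, and C5-C2 has covered 21% of the way to its product bond order. Along the path C8-C7 and C5-C2 change together. The two forming bonds have made 22% of their change in bond order on average at the transition state. The blind forecast that the transition state would be early holds: the saddle point is early.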